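`C[N:6]=[O:7].[H]/N=[C:9](\C)[O:1]C>>[H]/N=[C:9](\C)[O:7][N:6](C)[O:1]C`

As drawn, one molecule is a nitroso compound, a methyl group on a nitrogen-oxygen double bond. The other is a methyl imidate: a carbon carrying a methyl group, a methoxy group and a double bond to an imine nitrogen. Partner A is `C[N:6]=[O:7]`, which bears N6 and O7, and partner B is `[H]/N=[C:9](\C)[O:1]C`, which bears O1 and C9. O1-N6 forms, C9-O7 forms and C9-O1 breaks, and the reacting atoms make a ring of four atoms at the transition state. In the calculation, the reactant end of the path is one complex in which the two partners lie side by side.

The Wiberg bond orders (IAO basis, at B3LYP-D3(BJ)/def2-SVP) of the bonds that change, each at the reactant end of the path, at the transition state and at the product end: O1-N6 0.00, 0.53, 0.99; C9-O7 0.00, 0.40, 1.04; C9-O1 1.05, 0.41, 0.00; N6-O7 1.92, 1.34, 0.91.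

C9-O1 is the link between the imidate carbon and its methoxy oxygen, and C9-O7 joins that same carbon to the nitroso oxygen. Going by the computed orders, of the bonds that form or break, C9-O1, which breaks, has come furthest at the transition state, 61% of its change in bond order, and C9-O7, which forms, least, 39%.

The IAO charges on the labelled atoms, at B3LYP-D3(BJ)/def2-SVP, in e, again at the reactant end of the path, the transition state and the product end: N6 0.10, 0.10, 0.07; O7 -0.24, -0.37, -0.28; C9 0.36, 0.39, 0.36; O1 -0.35, -0.36, -0.31.

O7 is the terminal oxygen of the nitroso group, bonded only to N6 in the drawing of partner A. According to the calculation, among the labelled atoms O7 has become more negative by 0.13 e on the way to the transition state, more than any other. Signs left aside, there is more charge on the labelled atoms at the transition state than at the reactant end of the path or at the product end. The methoxy group and the imidate carbon both belong to partner B, and partner B as a whole bears a net charge of +0.11 e at the transition state: it has given up that much negative charge to the other partner. Added up over the changing bonds that end at one atom, the Wiberg orders at the reactant end of the path, at the transition state and at the product end come to: O7 (C9-O7 and N6-O7): 1.92, 1.74, 1.95, lowest at the transition state.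

For the insertion of the nitroso group into the carbon-methoxy bond, the calculation finds a barrier in electronic energy above the separated molecules at ωB97M-V/def2-TZVP//B3LYP-D3(BJ)/def2-SVP in the gas phase that comes to 70.6 kcal/mol.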